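Look at `c1(ccc(cc1)Cl)-c1nc2n(c[c:6]([Cl:4])s2)c1-c1ccc(S(=O)(C)=O)cc1.C[S-:2]>>c12n(c[c:6](s2)[S:2]C)c(c(-c2ccc(Cl)cc2)n1)-c1ccc(S(=O)(=O)C)cc1.[Cl-:4]`: what sort of ring takes the attack at C6? The forecaster reasoned that this fused ring would be no classic acceptor. It thought the bridgehead nitrogen would donate its lone pair into the ring.

The drawing shows an attack of an anion on a halogen-bearing aromatic carbon.

What would have to carry the incoming charge? The forecaster expected it to land mainly on the neighbouring ring carbon, a position that should offer poor stabilisation. The ring sulfur and the chlorine might help somewhat. The methylsulfonyl aryl group was thought to be too remote to help strongly.

Is there a resting place between the attack and the loss of chloride? The forecaster judged that no addition intermediate would form for want of a good sink. It pictured one concerted transition state, with sulfur coming in as chloride leaves.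

What would decide the height? The forecaster reasoned that the thiolate would be bound to the acidic aryl hydrogens or the sulfone region, and that this binding would add to the climb. It judged a soft thiolate to be no especially aggressive nucleophile. The forecaster inferred a figure for the barrier from these points.

And the two bonds? The forecaster expected a clear stretch in C6-Cl4 as chloride departs. The forming C6-S2 bond should be moderately longer than in the product.

Which numbers can test all this? Behind structures and energies stands a neural network potential, OrbMol v2. One convention governs the energies: the scale is gas-phase electronic energy, from the complex of both partners.

How high is the climb? The calculation shows a barrier of 21.9 kcal/mol. The blind forecast of 26.0 kcal/mol for the barrier was 4.1 kcal/mol too high. A single conformer and arrangement of the partners was followed, and a lower one is not ruled out.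

What is the balance of the whole step? This step carries a reaction energy of -37.3 kcal/mol between the path's two minima, with the products together as one complex.

A measure comes in here: GFN2-xTB yielded charges and Wiberg bond orders. How far have the two bonds changed? The computed structure shows C6-S2 with a bond order of 0.32 at the saddle and C6-Cl4 with a bond order of 0.95.

Next, the distances. For the bond that breaks, the optimised structures set C6-Cl4 at 1.71 Å at the path's reactant end beside C6-Cl4 at 1.76 Å at the saddle. The forecast of 2.12 Å for C6-Cl4 came out 0.36 Å too long.

For the bond that forms, the optimised structures have C6-S2 at 1.75 Å at the path's end and C6-S2 at 2.48 Å in the transition state. The forecast of 2.20 Å for C6-S2 turned out 0.28 Å too short. The potential mimics ωB97M-V in def2-TZVPD. One shift fitted to DFT on steps of this kind lowered the energy of the saddle point by three tenths of a kcal/mol.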